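Let us put the step on the board: `C[C:3]#[N+:4][S-:7].C[C:8]1=[CH:2]CCCC1=O>>C[C:3]1=[N:4][S:7][C@:8]2(C)C(=O)CCC[C@H:2]12`.

Two bonds have to form, C3-C2 and S7-C8. C2-C8 drops to a single bond, and C3-N4, drawn as a triple bond, drops to a double bond. No bond breaks outright. The left-hand molecule is a short chain: a methyl group on C3, then N4 with its formal plus, then S7 with its formal minus. In the right-hand molecule, a six-membered ring, C8 carries a methyl group and stands next to the ketone carbon, while C2 carries a hydrogen. In the product C3, N4, S7, C8 and C2 make up a new ring of five atoms, fused to the six-membered ring at C2-C8, and the formal charges on N4 and S7 are gone.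

As drawn, from left to right, this step is a 1,3-dipolar cycloaddition of a nitrile sulfide to an alkene.

The saddle point and the minima on both sides come from an optimisation at B3LYP-D3(BJ)/def2-SVP in gas phase. Every other level on our board is a single point on those geometries. So we have some open questions. How high is the barrier at the geometry's own level? What does each other level give for this one saddle point? How far from the first number does each of the others lie?

Before we write any energy, one convention: unless something else is named, an energy here is an electronic energy at B3LYP-D3(BJ)/def2-SVP in the gas phase, and a barrier is counted from the separated molecules.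

For the barrier of this cycloaddition, the calculation gives a barrier in electronic energy above the separated molecules at B3LYP-D3(BJ)/def2-SVP in the gas phase that comes to 3.1 kcal/mol. Now we go through the others, one change at a time. Striking out the dispersion term and keeping the basis set, we write down a barrier in electronic energy above the separated molecules at B3LYP/def2-SVP//B3LYP-D3(BJ)/def2-SVP in the gas phase that comes to 14.3 kcal/mol. Restoring that term and changing the basis set brings a barrier in electronic energy above the separated molecules at B3LYP-D3(BJ)/6-31G(d)//B3LYP-D3(BJ)/def2-SVP in the gas phase that comes to 4.5 kcal/mol. On that same basis set we change the functional and note a barrier in electronic energy above the separated molecules at M06-2X/6-31G(d)//B3LYP-D3(BJ)/def2-SVP in the gas phase that comes to 9.1 kcal/mol. The final single point changes both functional and basis set, and there we find a barrier in electronic energy above the separated molecules at ωB97X-D/def2-TZVP//B3LYP-D3(BJ)/def2-SVP in the gas phase that comes to 11.3 kcal/mol.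

Now the two ends of the step, in the same order. Our first entry is a reaction energy of -38.2 kcal/mol in electronic energy between the separate, relaxed molecules of the two sides at B3LYP-D3(BJ)/def2-SVP in the gas phase. The next entry is a reaction energy of -27.1 kcal/mol in electronic energy between the separate, relaxed molecules of the two sides at B3LYP/def2-SVP//B3LYP-D3(BJ)/def2-SVP in the gas phase. Then comes a reaction energy of -37.9 kcal/mol in electronic energy between the separate, relaxed molecules of the two sides at B3LYP-D3(BJ)/6-31G(d)//B3LYP-D3(BJ)/def2-SVP in the gas phase. Beside it stands a reaction energy of -42.2 kcal/mol in electronic energy between the separate, relaxed molecules of the two sides at M06-2X/6-31G(d)//B3LYP-D3(BJ)/def2-SVP in the gas phase. The final entry is a reaction energy of -41.0 kcal/mol in electronic energy between the separate, relaxed molecules of the two sides at ωB97X-D/def2-TZVP//B3LYP-D3(BJ)/def2-SVP in the gas phase.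

How far, then, does each barrier lie from the one at the geometry's own level? We take the dispersion term on its own: at B3LYP-D3(BJ)/def2-SVP, in electronic energy, the D3(BJ) dispersion term lowers the barrier, counted from the separated molecules, by 11.2 kcal/mol. For the change of basis set, set against B3LYP-D3(BJ)/def2-SVP, B3LYP-D3(BJ)/6-31G(d)//B3LYP-D3(BJ)/def2-SVP raises the barrier, counted from the separated molecules, by 1.4 kcal/mol, both in electronic energy in the gas phase. For the change of functional on that basis set, set against B3LYP-D3(BJ)/def2-SVP, M06-2X/6-31G(d)//B3LYP-D3(BJ)/def2-SVP raises the barrier, counted from the separated molecules, by 5.9 kcal/mol, both in electronic energy in the gas phase. And for the final single point, set against B3LYP-D3(BJ)/def2-SVP, ωB97X-D/def2-TZVP//B3LYP-D3(BJ)/def2-SVP raises the barrier, counted from the separated molecules, by 8.2 kcal/mol, both in electronic energy in the gas phase.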